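`CC(C)/[CH:4]=[S+:2]/[O-:5].C[C:1]#[C:8]CO`

The bonds I have to make are C4-C8 and O5-C1, and I read them off `CC(C)/[CH:4]=[S+:2]/[O-:5].C[C:1]#[C:8]CO>>CC(C)[C@@H:4]1[S:2][O:5][C:1](C)=[C:8]1CO`. No bond has to break in the drawing. C4-S2 drops to a single bond. C8-C1 stands as a triple bond on the left and as a double bond on the right. C4 carries the isopropyl group, C1 the methyl group and C8 the hydroxymethyl group. In the product, C4, S2, O5, C1 and C8 make a ring of five atoms. The step drawn here, read from left to right, is a 1,3-dipolar cycloaddition of a sulfine (a thiocarbonyl oxide) to an alkyne. This sulfine has two forms, and this step starts from the one with the larger group on carbon across from the oxygen; its barrier and reaction energy count from that form alone.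

I commit to this one step and nothing beyond it. At the saddle point the reacting atoms form a ring of five atoms. How high is the barrier? What reaction energy belongs to the step? How far do those two numbers differ from level to level?

Here the level is B3LYP-D3(BJ)/def2-SVP in the gas phase, energies are told in electronic energy and a barrier is measured from the separated molecules, save where something else is named. The saddle point and the minima on both sides were optimised at B3LYP-D3(BJ)/def2-SVP, and every other level I use is a single point on those structures. I start at home, where the calculation gives a barrier of 10.7 kcal/mol at B3LYP-D3(BJ)/def2-SVP in the gas phase, in electronic energy, above the separated molecules. Across the whole step I write down a reaction energy of -67.5 kcal/mol at B3LYP-D3(BJ)/def2-SVP in the gas phase, in electronic energy, between the separate, relaxed molecules of the two sides.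

I begin the tour with the two levels whose names open like the geometry's own. What does B3LYP/6-31G(d) make of these structures? I get a barrier of 19.9 kcal/mol at B3LYP/6-31G(d)//B3LYP-D3(BJ)/def2-SVP in the gas phase, in electronic energy, above the separated molecules. For the whole step I note a reaction energy of -55.6 kcal/mol at B3LYP/6-31G(d)//B3LYP-D3(BJ)/def2-SVP in the gas phase, in electronic energy, between the separate, relaxed molecules of the two sides. Going from B3LYP-D3(BJ)/def2-SVP to B3LYP/6-31G(d)//B3LYP-D3(BJ)/def2-SVP, in electronic energy in the gas phase, raises the barrier, counted from the separated molecules, by 9.2 kcal/mol.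

Now B3LYP-D3(BJ)/def2-TZVP, where I keep the name of the functional and change the basis set. Here I find a barrier of 18.8 kcal/mol at B3LYP-D3(BJ)/def2-TZVP//B3LYP-D3(BJ)/def2-SVP in the gas phase, in electronic energy, above the separated molecules. The step as a whole comes to a reaction energy of -47.8 kcal/mol at B3LYP-D3(BJ)/def2-TZVP//B3LYP-D3(BJ)/def2-SVP in the gas phase, in electronic energy, between the separate, relaxed molecules of the two sides. Going from B3LYP-D3(BJ)/def2-SVP to B3LYP-D3(BJ)/def2-TZVP//B3LYP-D3(BJ)/def2-SVP, in electronic energy in the gas phase, raises the barrier, counted from the separated molecules, by 8.1 kcal/mol.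

I move on to another functional, with PBE0-D3(BJ)/def2-TZVP. The climb comes out as a barrier of 18.0 kcal/mol at PBE0-D3(BJ)/def2-TZVP//B3LYP-D3(BJ)/def2-SVP in the gas phase, in electronic energy, above the separated molecules. Beside it I set a reaction energy of -56.3 kcal/mol at PBE0-D3(BJ)/def2-TZVP//B3LYP-D3(BJ)/def2-SVP in the gas phase, in electronic energy, between the separate, relaxed molecules of the two sides. Going from B3LYP-D3(BJ)/def2-SVP to PBE0-D3(BJ)/def2-TZVP//B3LYP-D3(BJ)/def2-SVP, in electronic energy in the gas phase, raises the barrier, counted from the separated molecules, by 7.3 kcal/mol.

One functional remains, in two basis sets, and I take ωB97X-D/def2-SVP next. The calculation has a barrier of 15.7 kcal/mol at ωB97X-D/def2-SVP//B3LYP-D3(BJ)/def2-SVP in the gas phase, in electronic energy, above the separated molecules. For the step I record a reaction energy of -71.9 kcal/mol at ωB97X-D/def2-SVP//B3LYP-D3(BJ)/def2-SVP in the gas phase, in electronic energy, between the separate, relaxed molecules of the two sides. Going from B3LYP-D3(BJ)/def2-SVP to ωB97X-D/def2-SVP//B3LYP-D3(BJ)/def2-SVP, in electronic energy in the gas phase, raises the barrier, counted from the separated molecules, by 5.0 kcal/mol.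

That leaves ωB97X-D/6-311+G(d,p). I read a barrier of 18.2 kcal/mol at ωB97X-D/6-311+G(d,p)//B3LYP-D3(BJ)/def2-SVP in the gas phase, in electronic energy, above the separated molecules. With it comes a reaction energy of -62.8 kcal/mol at ωB97X-D/6-311+G(d,p)//B3LYP-D3(BJ)/def2-SVP in the gas phase, in electronic energy, between the separate, relaxed molecules of the two sides. Going from B3LYP-D3(BJ)/def2-SVP to ωB97X-D/6-311+G(d,p)//B3LYP-D3(BJ)/def2-SVP, in electronic energy in the gas phase, raises the barrier, counted from the separated molecules, by 7.5 kcal/mol. Outside that comparison, ωB97M-V/def2-TZVP, which benchmarks usually find more accurate, gives this step a barrier of 21.1 kcal/mol and a reaction energy of -55.1 kcal/mol on the same geometries.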